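The substrate `c1ccc(N)c(-c2nnc(o2)-c2cccc(C)[c:8]2[O-:6])c1` carries its negative charge on O6, which is bonded to C8 of a benzene ring. The two ring carbons next to C8 bear a methyl group and an oxadiazole ring, and the oxadiazole ring in turn carries an aminophenyl group. The allyl bromide `[Br:7][CH2:1]C=C` has C1 bonded to Br7 and to a vinyl group. The products are `C=C[CH2:1][O:6][c:8]1c(cccc1C)-c1oc(-c2ccccc2N)nn1` and `[Br-:7]`. Between the two sides, O6-C1 forms and C1-Br7 breaks. The change drawn is a halide displacement at carbon by an aryloxide. How high is the saddle point of this step? Does the number change with the kind of energy quoted? Does it change with the zero of the count?

In what follows, the scale is gas-phase electronic energy, from the separated molecules, where nothing else is named. A neural network potential named OrbMol v2 provided both energies and geometries. In these terms this step has a 2.6 kcal/mol barrier, in electronic energy, above the separated molecules. The barrier is that of one starting conformer.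

The treatment of low modes after Grimme gives each vibration an entropy between that of a harmonic oscillator and that of a free rotor, closer to the rotor the softer the vibration, and leaves zero-point energy and enthalpy harmonic. With this treatment this step has a 16.4 kcal/mol barrier, in free energy (low modes treated after Grimme, 298 K, 1 atm), above the isolated molecules. Put as a shift, free energy in place of electronic energy lifts the barrier from the separate molecules by 13.8 kcal/mol.

The zero of the count is the remaining question. Beside the isolated molecules there is a second reference: the minimum in which the two partners lie together. With this second zero, the step has a 15.5 kcal/mol barrier, in electronic energy, above the complex of both partners. Put as a gap between the two zeros, from the complex of the two partners the electronic barrier is 12.9 kcal/mol higher than from the separated molecules. In free energy, the same saddle point stands at a 15.6 kcal/mol barrier, in free energy, above the partners' complex. The potential was fitted to ωB97M-V/def2-TZVPD.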